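`CS(=O)([N:2]1[CH2:3][CH2:5][CH:7]([NH:1]Cc2cn(-c3c(cc(cc3)F)F)nc2-c2c(C)cccc2)[CH2:4][CH2:6]1)=O`

The part that moves is the saturated ring that runs C5-C3-N2-C6-C4-C7, with C7 bonded back to C5, in `CS(=O)([N:2]1[CH2:3][CH2:5][CH:7]([NH:1]Cc2cn(-c3c(cc(cc3)F)F)nc2-c2c(C)cccc2)[CH2:4][CH2:6]1)=O`. C3 and C6 flank N2, which carries a methanesulfonyl group, and C4 and C5 flank C7, which carries the amine nitrogen N1. N1 leads through a methylene group to a pyrazole ring, and that ring bears a methylphenyl group and a difluorophenyl group. What happens here is a piperidine ring moving out of its chair. In the chair, N1 on C7 is axial. A chair with an axial group need not be the lower of the ring's two chairs. OrbMol v2 (a neural network potential) produced both geometries and energies.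

The forecaster read the ring as a chair with N2 at one end and C7 at the other, and took the motion for the familiar chair to twist-boat change of a saturated ring, with some alterations. The strongly withdrawing methanesulfonyl group was taken to make N2 flatter than an ordinary amine nitrogen, which softened the torsions about C3-N2 and C6-N2 and put the barrier a little below that of the plain carbocycle. The start mattered too, for N1 on C7 seemed to raise the chair through gauche contacts with the axial hydrogens on C3 and C6. Part of that strain was thought to be released on leaving the chair, which lowered both the barrier and the end energy somewhat. The pyrazole-bearing arm on N1 was judged a spectator, free to rotate away and adding little beyond small dispersion changes. In a boat-like form, the forecaster pictured N1 leaning across the ring toward N2, with its hydrogen reaching a sulfonyl oxygen in a gas-phase hydrogen bond that stabilized the end form a little.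

From the chair the ring moves to a boat-like form. The sum of the three bond angles at N2 reads 360° at the saddle, against about 345° in the chair and about 355° in the boat-like form. The ring's puckering amplitude goes from 0.57 Å in the chair to 0.60 Å at the saddle point and to 0.71 Å in the boat-like form. The measure is gas-phase electronic energy, from the first minimum. Leaving the chair takes a climb of 7.9 kcal/mol to the saddle point. One starting conformer underlies the barrier. The guess of 9.0 kcal/mol for the barrier lay 1.1 kcal/mol too high. The step ends 5.6 kcal/mol above its start. The boat-like form then faces a barrier of 2.3 kcal/mol for the way back. The potential imitates ωB97M-V with def2-TZVPD. The guess of 3.8 kcal/mol for end minus start was 1.8 kcal/mol too low. Other ways out of this chair, and the other chair, were not computed.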